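The groups on and next to the reacting atoms can be read from the drawn reaction: `CC/[C:3](C(=[OH+])[CH:8]=[CH2:1])=[CH:2]\Cl>>CC[C:3]1=C(O)[CH+:8][CH2:1][C@H:2]1Cl`. As drawn, from left to right, this step is a Nazarov cyclisation.

What sits at the two ends of the reactant? C2 carries a chlorine atom and one hydrogen and is double-bonded to C3. C1 is a methylene end, double-bonded to C8, which carries one hydrogen. In the reactant, C1 and C2 are not bonded to each other.

What stands between those ends? C3 bears an ethyl group, and across the C3-C2 double bond that ethyl group stands cis to the chlorine. C3 and C8 are both bonded to one unlabelled carbon. This carbon carries the protonated carbonyl oxygen, the seat of the formal positive charge in the reactant. The open chain runs C1, C8, the unlabelled carbon, C3, C2: five carbons, with a carbon-carbon double bond on either side of the protonated carbonyl group.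

Which bonds change? The two ends of the chain meet, and C1-C2 forms. C1-C8 drops to a single bond, and C3-C2 drops to a single bond. No bond breaks in the drawing.

What is new in the product? C1-C2 closes a five-membered carbon ring. C2 now bears chlorine and hydrogen with a drawn configuration, and C1 is a ring methylene. C8 carries the formal positive charge. The former carbonyl carbon bears a hydroxyl group and a new double bond to C3, which still bears the ethyl group.

On geometries from B3LYP-D3(BJ)/def2-SVP throughout: electronic energies in the gas phase, with barriers from the reactant at its lowest located minimum. The barrier of this step: 18.6 kcal/mol at B3LYP-D3(BJ)/def2-SVP; 17.0 kcal/mol at ωB97M-V/def2-TZVP; the move, -1.6 kcal/mol. Its class, 130 steps computed alike, has a median of -1.2 kcal/mol for that change, with eight of ten from -3.5 kcal/mol to +0.6 kcal/mol: this step lies inside that span. A next step of this class computed alike: its barrier at B3LYP-D3(BJ)/def2-SVP plus the class's median, give or take 2.3 kcal/mol, is what to expect at ωB97M-V/def2-TZVP: it held in eight of ten or more of these steps. For this step the sum is 17.4 kcal/mol and the barrier at ωB97M-V/def2-TZVP 17.0 kcal/mol: 0.4 kcal/mol apart, within the allowance; without the median added the miss is 1.6 kcal/mol; this step is one of the 130 steps counted.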